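Question: for the rearrangement `C=[C:1]=[C:7](/[C:4](N)=C(/C)N)[NH2:8]>>C=[C:1]([C-:7]=[NH2+:8])/[C:4](N)=C(/C)N`, how high is the barrier, and by how much does the number move when the level of theory is changed?

Answer. One bond has to be made and one has to be broken. C4-C1 forms and C4-C7 breaks. In the reactant `C=[C:1]=[C:7](/[C:4](N)=C(/C)N)[NH2:8]`, C4 is the carbon of the diaminopropenyl group that is attached to C7, and C7 carries the amino nitrogen N8 and is doubly bonded to the central allene carbon C1. In the product `C=[C:1]([C-:7]=[NH2+:8])/[C:4](N)=C(/C)N`, the same group stands on C1. C7 is now drawn with a negative formal charge, a single bond to C1 and a double bond to N8, which is drawn with a positive formal charge. The step is thus a shift of a carbon substituent from one carbon atom to its neighbour. At the saddle point the reacting atoms C1, C4 and C7 form a ring of three atoms.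

The saddle point and the minima on both sides of it were optimised at B3LYP-D3(BJ)/def2-SVP in the gas phase. The other levels are single points on these structures. Three things are open. What does each level give for the barrier? What does each give for the reaction energy? How does each barrier stand against that of the geometry's own level?

The convention comes before any energy: barriers are counted from the minimum at the reactant end of the path; unless something else is named they are given in electronic energy, in the gas phase, at B3LYP-D3(BJ)/def2-SVP.

For the climb from reactant to saddle point, with the saddle point and the minima on both sides kept as optimised at B3LYP-D3(BJ)/def2-SVP, the barrier in electronic energy above the minimum at the reactant end of the path in the gas phase comes to 44.3 kcal/mol at M06-2X/def2-TZVP, 44.9 kcal/mol at ωB97M-V/def2-TZVP and 44.4 kcal/mol at B3LYP-D3(BJ)/def2-SVP.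

Next come the reaction energies. At the geometry's own level the calculation gives a reaction energy of 12.0 kcal/mol in electronic energy between the minima at the two ends of the path at B3LYP-D3(BJ)/def2-SVP in the gas phase. For the one single-point level it gives a reaction energy of 14.9 kcal/mol in electronic energy between the minima at the two ends of the path at M06-2X/def2-TZVP//B3LYP-D3(BJ)/def2-SVP in the gas phase. For the other it gives a reaction energy of 13.2 kcal/mol in electronic energy between the minima at the two ends of the path at ωB97M-V/def2-TZVP//B3LYP-D3(BJ)/def2-SVP in the gas phase.

The shifts of the barrier remain, in the same order of levels. According to the calculation, going from B3LYP-D3(BJ)/def2-SVP to M06-2X/def2-TZVP//B3LYP-D3(BJ)/def2-SVP, in electronic energy in the gas phase, moves the barrier, counted from the minimum at the reactant end of the path, by 0.1 kcal/mol, which counts as about the same. Likewise, going from B3LYP-D3(BJ)/def2-SVP to ωB97M-V/def2-TZVP//B3LYP-D3(BJ)/def2-SVP, in electronic energy in the gas phase, moves the barrier, counted from the minimum at the reactant end of the path, by 0.5 kcal/mol, which counts as about the same.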